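Of the bonds to be made and broken, the drawing `COC/[N:7]=[CH:1]/[N-:5][N+:4]#[C:6]C>>COC[n:7]1[c:6](C)[n:4][n:5][cH:1]1` has one to make, C6-N7, and none to break. As drawn, from left to right, this step is a ring closure of an N-imidoyl nitrile imine to a 4H-1,2,4-triazole. The reactant is an open chain. C6 carries a methyl group and is triply bonded to N4, which bears the formal positive charge; N5, the next atom along the chain, bears the formal negative charge. N5 is joined to C1, which carries a hydrogen and a double bond to N7, and N7 carries the methoxymethyl group. As C6-N7 forms, a neutral five-membered ring closes through N7, C6, N4, N5 and C1. C6-N4 drops to a double bond, C1-N7 drops to a single bond, and N5-C1 rises to a double bond. In the new ring, N7 bears the methoxymethyl group, C6 the methyl group and C1 the hydrogen. The geometries come from B3LYP-D3(BJ)/def2-SVP; the barriers, electronic energies in the gas phase, count from the reactant at its lowest located minimum. The barrier of this step: 6.4 kcal/mol at B3LYP-D3(BJ)/def2-SVP; 5.2 kcal/mol at ωB97M-V/def2-TZVP; the move, -1.2 kcal/mol. In its class, 33 steps computed alike, the same change comes to -1.1 kcal/mol in the median and to between -1.6 kcal/mol and -1.0 kcal/mol in eight of ten: this step lies inside that span. For a next step computed alike expect the barrier at ωB97M-V/def2-TZVP within 0.5 kcal/mol of its barrier at B3LYP-D3(BJ)/def2-SVP plus the class's median: of the steps counted, eight of ten or more bear that out. This step itself: 6.4 kcal/mol at B3LYP-D3(BJ)/def2-SVP against 5.2 kcal/mol at ωB97M-V/def2-TZVP, 1.2 kcal/mol apart; with the median added 5.3 kcal/mol, 0.1 kcal/mol apart: within the allowance. This step belongs to the 33 steps counted.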